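The bonds to be made in `C[C:9]#[N+:1][CH2-:6].COC[N:5]=[C:8](C)C>>COC[N:5]1[CH2:6][N:1]=[C:9](C)[C:8]1(C)C` are C9-C8 and C6-N5. You can read both off the labels. C6 is the methylene end of `[CH2-:6][N+:1]#[C:9]C`, C9 is the carbon that carries the methyl group at the other end of that chain, and these two ends take up C8 and N5 of the partner. What has to give way? Nothing is drawn as broken outright, but C8-N5 drops to a single bond and N1-C9 drops from a triple to a double bond. Now look at the product, `COCN1CN=C(C)C1(C)C`: it has a five-membered ring.

Next comes the one change. Your methoxymethyl partner is `COC[N:5]=[C:8](C)C`, and your cyclopropyl partner is `C[C:8](C)=[N:5]C1CC1`. Where does the difference sit? On N5 itself, an atom that gains a bond in this reaction.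

Three questions are open, then. What does this swap do to the barrier? What does it do to each new bond at the transition state? And where does each reaction end?

Take the barrier. Energies are given in electronic energy at ωB97M-V/def2-TZVP//B3LYP-D3(BJ)/def2-SVP in the gas phase and a barrier is counted from the separated molecules, unless something else is named. In this pair, from the cyclopropyl member to the methoxymethyl member the barrier in electronic energy above the separated molecules at ωB97M-V/def2-TZVP//B3LYP-D3(BJ)/def2-SVP in the gas phase goes down by 2.8 kcal/mol, from 8.2 kcal/mol to 5.4 kcal/mol.

Now go to each transition state in turn. Start at the nitrogen that carries the group: how far has C6-N5 come in the cyclopropyl member, and how far in the methoxymethyl member? Then go across to C9-C8 and ask the same thing. While you are there, look at the charges on C9, C6, C8 and N5. By bond order is meant the Wiberg bond order in the IAO basis, by charge the IAO charge, at B3LYP-D3(BJ)/def2-SVP. Side by side, the two members are about the same in the share of its change in bond order that C9-C8 has made, the share of its change in bond order that C6-N5 has made, the charge on C9, the charge on C6, the charge on C8 and the charge on N5, all at the transition state.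

And where on the path does the saddle point stand? The transition state is early in both members.

What about the end of the step? The methoxymethyl member ends at the ring you have already seen, and the cyclopropyl member ends at `CC1=NCN(C2CC2)C1(C)C`. For these two products, the reaction energy in electronic energy between the separate, relaxed molecules of the two sides at ωB97M-V/def2-TZVP//B3LYP-D3(BJ)/def2-SVP in the gas phase for the cyclopropyl member, -66.9 kcal/mol, is higher than that for the methoxymethyl member, -68.5 kcal/mol.

Finally, put one comparison beside the barriers you already have: the barrier in electronic energy above the separated molecules at B3LYP-D3(BJ)/def2-SVP in the gas phase for the cyclopropyl member, 6.1 kcal/mol, is higher than that for the methoxymethyl member, 2.0 kcal/mol.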